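`COC(=O)[C:6]1=[CH:3][CH:4]=[CH:2]C1.c1coc(C[CH:9]=[O:1])n1`

The ring to watch holds six atoms at the saddle point, C6, C3, C4, C2, O1 and C9, and they come from the two molecules of this reaction: `COC(=O)[C:6]1=[CH:3][CH:4]=[CH:2]C1.c1coc(C[CH:9]=[O:1])n1>>COC(=O)[C@:6]12C[C@H:2]([CH:4]=[CH:3]1)[O:1][C@H:9]2Cc1ncco1`. As drawn, from left to right, this step is a hetero-Diels-Alder reaction of a diene with a heterodienophile.

Start with the left side. In `COC(=O)[C:6]1=[CH:3][CH:4]=[CH:2]C1`, C6 carries the ester group and belongs to a five-membered ring with the two double bonds C6-C3 and C4-C2. In `[O:1]=[CH:9]Cc1ncco1`, C9 is the aldehyde carbon, double-bonded to O1, and a methylene links it to the oxazole ring. On the way to the product `COC(=O)[C@@:6]12[CH:3]=[CH:4][C@@H:2](C1)[O:1][C@H:9]2Cc1ncco1`, two bonds form, C6-C9 and C2-O1. C6-C3 drops to a single bond, C4-C2 drops to a single bond, C9-O1 drops to a single bond, and C3-C4 rises to a double bond. O1 now links C9 to C2.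

The saddle point is exo, with the ester carbonyl group s-cis to the C6-C3 double bond. It was found with B3LYP-D3(BJ)/def2-SVP, as were the minima on both sides, and every other level here is a single point on those geometries. Anyone planning a reaction from a computed barrier has to ask what the level does to it. How far does the number for this one saddle point differ from level to level? How high is the barrier at each of them? And what does each give for the two ends of the path?

What follows is electronic energy at B3LYP-D3(BJ)/def2-SVP in the gas phase, with each barrier counted from the separated molecules, wherever nothing else is named.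

Take the single points one at a time. For the first, from B3LYP-D3(BJ)/def2-SVP to PBE0-D3(BJ)/def2-SVP//B3LYP-D3(BJ)/def2-SVP the barrier, counted from the separated molecules, falls by 2.6 kcal/mol; both barriers are in electronic energy in the gas phase. For the second, from B3LYP-D3(BJ)/def2-SVP to PBE0-D3(BJ)/def2-TZVP//B3LYP-D3(BJ)/def2-SVP the barrier, counted from the separated molecules, rises by 1.9 kcal/mol; both barriers are in electronic energy in the gas phase. For the third, from B3LYP-D3(BJ)/def2-SVP to ωB97M-V/def2-TZVP//B3LYP-D3(BJ)/def2-SVP the barrier, counted from the separated molecules, rises by 4.0 kcal/mol; both barriers are in electronic energy in the gas phase.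

Now the barriers themselves. In the calculation, the barrier in electronic energy above the separated molecules in the gas phase, always with the saddle point and the minima on both sides as optimised at B3LYP-D3(BJ)/def2-SVP, comes to 15.0 kcal/mol at B3LYP-D3(BJ)/def2-SVP, 12.4 kcal/mol at PBE0-D3(BJ)/def2-SVP, 16.9 kcal/mol at PBE0-D3(BJ)/def2-TZVP and 19.0 kcal/mol at ωB97M-V/def2-TZVP.

That leaves the two ends of the path. What separates the starting molecules from the product? The geometry's own level gives a reaction energy of -8.8 kcal/mol in electronic energy between the separate, relaxed molecules of the two sides at B3LYP-D3(BJ)/def2-SVP in the gas phase. For the first single point there is a reaction energy of -16.7 kcal/mol in electronic energy between the separate, relaxed molecules of the two sides at PBE0-D3(BJ)/def2-SVP//B3LYP-D3(BJ)/def2-SVP in the gas phase. The second brings a reaction energy of -11.2 kcal/mol in electronic energy between the separate, relaxed molecules of the two sides at PBE0-D3(BJ)/def2-TZVP//B3LYP-D3(BJ)/def2-SVP in the gas phase. And the third comes to a reaction energy of -11.7 kcal/mol in electronic energy between the separate, relaxed molecules of the two sides at ωB97M-V/def2-TZVP//B3LYP-D3(BJ)/def2-SVP in the gas phase.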